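Of the bonds in `C[S@@+:6]([CH2-:4])[CH2:7][CH2:9]c1ccco1>>C[S:6][CH3:4].c1coc([CH:9]=[CH2:7])c1`, H9-C4 forms, H9-C9 breaks and C7-S6 breaks. As drawn, from left to right, this step is an alpha',beta elimination of a free sulfonium ylide over five centres, the ylide carbon taking the beta hydrogen, giving an alkene and a sulfide. The left side is one molecule, `[CH2-:4][S@+:6](C)[CH2:7][CH2:9]c1ccco1`, a sulfonium ylide: S6 bears the formal positive charge, and C4, a methylene carbon on S6, bears the formal negative charge. From S6 a two-carbon chain runs through C7 to C9, and C9 is attached to the furan ring at the ring carbon next to the oxygen. H9 is one of the two hydrogens on C9. The five centres are H9, C4, S6, C7 and C9. The right side holds two neutral molecules: dimethyl sulfide, `C[S:6][CH3:4]`, and a furan bearing a vinyl group, `[CH2:7]=[CH:9]c1ccco1`. The new bond to H9 makes C4 a methyl carbon of the sulfide, and the sulfur parts from the chain. C9-C7 rises to a double bond, the vinyl group of the alkene, with C7 as its terminal methylene carbon and one hydrogen left on C9. The formal charges on S6 and C4 are absent on the right. The drawing gives S6 a defined configuration in the ylide; with two methyl groups on S6 in the sulfide, that stereocentre is gone. The class is one in which one molecule becomes two; geometries, harmonic frequencies and energies are all computed at B3LYP-D3(BJ)/def2-SVP in the gas phase; the two reaction energies told here are taken between the separate, relaxed molecules of the two sides, as the product side's energy less the reactant side's; free energies are for ideal gases at 298.15 K, each species at 1 atm. This step's reaction energy: -35.6 kcal/mol in electronic energy, -48.4 kcal/mol in free energy; the correction is -12.8 kcal/mol. -11.9 kcal/mol is the entropy term by itself: splitting one molecule into two trades vibration for translation and rotation; zero-point energy and thermal enthalpy make up the other -0.9 kcal/mol of the correction. Over all 8,144 computed steps in which one molecule becomes two, whatever their class, none larger than 24 non-hydrogen atoms, -15.1 kcal/mol is the median correction, and from -17.1 kcal/mol to -13.3 kcal/mol lie four in five; where no class is known, take 15.1 kcal/mol off the electronic reaction energy and keep a margin of 2.0 kcal/mol. That margin comes from the steps counted, most of which lose a small molecule, and does not hold for every class: many steps that split a molecule take off about 18 kcal/mol. For the 50 steps counted in this class alone the correction has a median of -12.9 kcal/mol and spans -13.6 kcal/mol to -11.8 kcal/mol in four cases of five; this step's own correction lies inside that range. Knowing the class sharpens the estimate: take 12.9 kcal/mol off the electronic reaction energy of a further step to reach the one in free energy, margin 1.1 kcal/mol, as far as that range reaches from the median; what the margin covers is the correction's spread, not the error of a reaction energy. On this step, by the count of molecules alone, -35.6 kcal/mol less 15.1 kcal/mol gives -50.7 kcal/mol, 2.3 kcal/mol from the computed -48.4 kcal/mol: outside the count's margin of 2.0 kcal/mol. The class's rule yields -35.6 kcal/mol less 12.9 kcal/mol, that is -48.5 kcal/mol, and leaves 0.1 kcal/mol to the computed -48.4 kcal/mol: inside the class's margin of 1.1 kcal/mol; here the class's rule comes nearer.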